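A: Start with what is drawn: `CCOC(=O)[C:4]1=[N:1][C@@H:5](C)[CH2:9]1>>CCOC(=O)[C:4](/[N:1]=[CH:5]\C)=[CH2:9]`. The reactant holds a four-membered ring. Its atoms are C4, N1, C5 and C9. C4 carries the ethyl ester group and is doubly bonded to N1. C5 carries a methyl group and one hydrogen. C9 is a bare methylene, joined to C4 and to C5.

B: And the right-hand side?

A: The ring is gone. C4 still carries the ester group, and it now stands between N1 and a terminal methylene, C9. N1 is doubly bonded to C5, which keeps its methyl group and its hydrogen. The chain of the four former ring atoms runs C9, C4, N1, C5.

B: Which bonds have to change to get from one side to the other?

A: C9-C5 breaks. C9-C4 rises to a double bond. N1-C5 rises to a double bond. C4-N1 drops to a single bond. The step drawn here, read from left to right, is a four-electron ring opening of a 1-azetine.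

B: All four ring atoms lie on those bonds: the two that carry groups, C4 and C5, and the two that carry none, N1 and C9. What stays open is the height of the pass, its place on the path and the build of the path. What do we count from?

A: What follows is electronic energy at B3LYP-D3(BJ)/def2-SVP in the gas phase wherever nothing else is named, with each barrier counted from the minimum at the reactant end of the path. By bond order is meant the Wiberg bond order in the IAO basis, by charge the IAO charge. The bond to look at is C9-C5, the one that is lost. At 4% of the stretch of the path in which the bonds change the electronic energy at B3LYP-D3(BJ)/def2-SVP in the gas phase is 15.7 kcal/mol above the minimum at the reactant end of the path, with C9-C5 at 1.78 Å (bond order 0.92).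

B: How high is the pass?

A: The saddle point carries a 37.3 kcal/mol barrier in electronic energy above the minimum at the reactant end of the path at B3LYP-D3(BJ)/def2-SVP in the gas phase, and beside it stands a 40.7 kcal/mol barrier in electronic energy above the minimum at the reactant end of the path at ωB97M-V/def2-TZVP//B3LYP-D3(BJ)/def2-SVP in the gas phase.

B: Where on the path does it lie?

A: The transition state comes at 41% of the stretch of the path in which the bonds change, and judged by how far the bond changes have come, the transition state is central.

B: At what point is C9-C5 midway through its change?

A: C9-C5 reaches half of its change at 43% of the stretch of the path in which the bonds change.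

B: How many stages does the path have?

A: The path has a single stage.

B: And C9-C5 further along?

A: At 75% of the stretch of the path in which the bonds change the electronic energy at B3LYP-D3(BJ)/def2-SVP in the gas phase is 20.5 kcal/mol above the minimum at the reactant end of the path, with C9-C5 at 2.46 Å (bond order 0.15). The point at 75% of that stretch is not the path's end: its energy stands 28.4 kcal/mol above the minimum at the product end of the path. The calculation gives a -7.9 kcal/mol reaction energy in electronic energy between the minima at the two ends of the path at B3LYP-D3(BJ)/def2-SVP in the gas phase.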